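`C[C:5]1=[C:7](C)[C@@H:9](c2cccnc2)[C:8]1=O`

Start with what sits on the reacting carbons, as drawn. C5 and C7 each carry a methyl group, and those two ring carbons share the double bond. C9 carries one hydrogen and a pyridine ring, attached through a ring carbon that has one further carbon between it and the ring nitrogen. C8 carries the carbonyl oxygen and nothing else, and its two carbon neighbours are C5 and C9. Going round the ring, the atoms run C5, C7, C9, C8 and back to C5. C9 is the one stereocentre in the drawing.

The starting material is `CC1=C(C)[C@@H](c2cccnc2)C1=O`, a four-membered carbon ring that holds a ketone and a carbon-carbon double bond. With labels on the reacting atoms, the whole change reads `C[C:5]1=[C:7](C)[C@@H:9](c2cccnc2)[C:8]1=O>>C[C:5](/[C:7](C)=[CH:9]/c1cccnc1)=[C:8]=O`.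

Now the bonds. The ring opens when C8-C9 breaks. C8-C5 rises to a double bond, C7-C9 rises to a double bond, and C5-C7 drops to a single bond. No pair of atoms that was unbonded in the starting material ends up bonded.

The product is `C[C:5](=[C:8]=O)/[C:7](C)=[CH:9]/c1cccnc1`, an open chain. Walking along it from the pyridine ring, the atoms run C9, C7, C5, C8, then the oxygen. Every group stays on the atom that carried it in the ring. C9 keeps its hydrogen and the pyridine ring, and it is no longer a stereocentre. C7 keeps its methyl group, and C5 keeps its methyl group. C8 now sits at the end of the chain, with the oxygen as its one substituent.

As drawn, this reaction is an electrocyclic ring opening of a cyclobutenone to a vinylketene; a card of that class is counted over 59 such reactions that we have computed ourselves, each with a path that joins its two ends; all of them are computed here along the path that forms the new stereogenic double bond in the (E) form, and have an aryl or hetaryl group as their varied group. A barrier counts from the minimum at the reactant end of the path; all energies are electronic, at ωB97M-V/def2-TZVP//B3LYP-D3(BJ)/def2-SVP in the gas phase. From 24.1 kcal/mol to 37.2 kcal/mol run the middle eight tenths of the card's barriers; the median of all is 29.2 kcal/mol. Tried on its own members, each left out in turn, the median of the others misses the calculated barrier by 4.5 kcal/mol on the mean; 20% of these estimates lie within two kcal/mol. This reaction's own estimate, made without it, is 29.2 kcal/mol. The calculation gives a barrier of 27.2 kcal/mol. This barrier lies inside the span in which eight of ten of the card's barriers lie. At 2.0 kcal/mol too high, the estimate's miss is smaller than the card's mean error of 4.5 kcal/mol. At the saddle point, C8-C9: between 2.11 Å and 2.17 Å in eight of ten of the card's reactions, 2.13 Å by the card's estimate, 2.14 Å in the calculation. Judged by how far the bond changes have come, the transition state is central.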